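Question: how high is the barrier of this step, and what does "the barrier" mean when one saddle point can be quoted as several numbers?

The step is drawn as `COc1cccc([N:3]=[N+:2]=[N-:8])c1.O=C[CH:7]=[CH2:1]>>COc1cccc([N:3]2[N:2]=[N:8][CH2:1][C@H:7]2C=O)c1`. The azide nitrogen N3 carries the aryl ring, with its methoxy group in the meta position, and N2 links N3 to the terminal N8. On the other partner, C7 carries the aldehyde group and C1 is the methylene end of the double bond. N3-C7 forms and N8-C1 forms, so a five-membered ring closes through N2. C7-C1 drops to a single bond and N3-N2 drops to a single bond.

As drawn, from left to right, this step is a 1,3-dipolar cycloaddition of an azide to an alkene.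

The forecaster reasoned that the azide would give up its conjugation with the aryl ring (a mistake, since N3 stays conjugated with that ring in the product), and that this supposed cost should keep the barrier from being very low. The forecaster expected the two new single bonds to repay the lost alkene pi bond, so the step should run appreciably downhill.

Now the height of the climb. What follows is electronic energy at ωB97M-V/def2-TZVP on geometries from B3LYP-D3(BJ)/def2-SVP in the gas phase, with each barrier counted from the separated molecules, wherever nothing else is named. The answer to the question, on this convention, is a barrier of 16.8 kcal/mol above the separated molecules, in electronic energy at ωB97M-V/def2-TZVP//B3LYP-D3(BJ)/def2-SVP in the gas phase. The blind forecast of 17.0 kcal/mol for the barrier in electronic energy above the separated molecules at ωB97M-V/def2-TZVP//B3LYP-D3(BJ)/def2-SVP in the gas phase came out 0.2 kcal/mol too high, which counts as a hit.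

Bare electronic energy is one kind of energy among several. Zero-point energy brings a barrier of 18.1 kcal/mol above the separated molecules, in electronic energy with zero-point energy at ωB97M-V/def2-TZVP//B3LYP-D3(BJ)/def2-SVP in the gas phase. Enthalpy gives a barrier of 17.4 kcal/mol above the separated molecules, in enthalpy at ωB97M-V/def2-TZVP//B3LYP-D3(BJ)/def2-SVP in the gas phase.

The quantity of activation that enters the rate of a step is the gap between the saddle point and the starting molecules once the thermal terms of both are counted. The harmonic treatment yields a barrier of 30.6 kcal/mol above the separated molecules, in free energy (harmonic, 1 atm) at ωB97M-V/def2-TZVP//B3LYP-D3(BJ)/def2-SVP in the gas phase. The treatment of the low modes then gives a barrier of 31.4 kcal/mol above the separated molecules, in free energy (low modes after Grimme, 1 atm) at ωB97M-V/def2-TZVP//B3LYP-D3(BJ)/def2-SVP in the gas phase. The standard state comes next, and the harmonic figure becomes a barrier of 28.7 kcal/mol above the separated molecules, in free energy (harmonic, 1 M) at ωB97M-V/def2-TZVP//B3LYP-D3(BJ)/def2-SVP in the gas phase. With both changes in place, the step stands at a barrier of 29.5 kcal/mol above the separated molecules, in free energy (low modes after Grimme, 1 M) at ωB97M-V/def2-TZVP//B3LYP-D3(BJ)/def2-SVP in the gas phase.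

The geometries can stay while the method of the energy changes. Side by side, the barrier in electronic energy above the separated molecules in the gas phase, always with the saddle point and the minima on both sides as optimised at B3LYP-D3(BJ)/def2-SVP, comes to 10.2 kcal/mol at B3LYP-D3(BJ)/def2-SVP, 8.7 kcal/mol at B3LYP-D3(BJ)/6-31G(d), 13.4 kcal/mol at M06-2X/6-31G(d), 18.7 kcal/mol at ωB97X-D/def2-TZVP and 16.8 kcal/mol at ωB97M-V/def2-TZVP. Taken one at a time, with B3LYP-D3(BJ)/def2-SVP as the reference, B3LYP-D3(BJ)/6-31G(d)//B3LYP-D3(BJ)/def2-SVP gives a barrier, counted from the separated molecules, that is 1.5 kcal/mol lower, in electronic energy in the gas phase. Next, with B3LYP-D3(BJ)/def2-SVP as the reference, M06-2X/6-31G(d)//B3LYP-D3(BJ)/def2-SVP gives a barrier, counted from the separated molecules, that is 3.2 kcal/mol higher, in electronic energy in the gas phase. Then, with B3LYP-D3(BJ)/def2-SVP as the reference, ωB97X-D/def2-TZVP//B3LYP-D3(BJ)/def2-SVP gives a barrier, counted from the separated molecules, that is 8.5 kcal/mol higher, in electronic energy in the gas phase.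

What remains is where the step leads. The step shows a -15.8 kcal/mol reaction energy between the minima at the two ends of the path, in electronic energy at B3LYP-D3(BJ)/def2-SVP in the gas phase. It also shows a -21.3 kcal/mol reaction energy between the minima at the two ends of the path, in electronic energy at ωB97M-V/def2-TZVP//B3LYP-D3(BJ)/def2-SVP in the gas phase. The calculation adds a -27.8 kcal/mol reaction energy between the separate, relaxed molecules of the two sides, in electronic energy at ωB97M-V/def2-TZVP//B3LYP-D3(BJ)/def2-SVP in the gas phase. As to the product side, the blind forecast of -31.0 kcal/mol for the reaction energy in electronic energy between the separate, relaxed molecules of the two sides at ωB97M-V/def2-TZVP//B3LYP-D3(BJ)/def2-SVP in the gas phase came out 3.2 kcal/mol too low.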